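`C/[CH:6]=[N+:4](/C)[O-:9].C/[CH:1]=[CH:7]/C(F)(F)F`

How far does the barrier of this step differ from one level of theory to another?

Let us begin where the bonds change, in the ring of five reacting atoms at the saddle point: C6, N4, O9, C1 and C7. The reaction as drawn is `C/[CH:6]=[N+:4](/C)[O-:9].C/[CH:1]=[CH:7]/C(F)(F)F>>C[C@@H:6]1[N:4](C)[O:9][C@@H:1](C)[C@@H:7]1C(F)(F)F`. The step drawn here, read from left to right, is a 1,3-dipolar cycloaddition of a nitrone to an alkene.

Look at the two molecules on the left. In `C/[CH:6]=[N+:4](/C)[O-:9]`, C6 is doubly bonded to N4 and bears a methyl group. N4 carries a positive formal charge, a second methyl group and O9, and O9 carries the negative formal charge. In `C/[CH:1]=[CH:7]/C(F)(F)F`, C1 and C7 share a double bond; C1 bears a methyl group and C7 bears the trifluoromethyl group. Reading the labels on both sides, two bonds form: C6-C7 and O9-C1. C6-N4 drops to a single bond, and C7-C1 drops to a single bond. The product is a ring of five atoms with N4 and O9 side by side, and it carries no formal charges.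

The saddle point between these two sides has the endo shape. It and the minima on both sides were optimised at B3LYP-D3(BJ)/def2-SVP. Every other level here is a single point on those structures.

That leaves three plain questions. What does going from the geometry's own level to each of the others do to the barrier? How high is the barrier at each level? What becomes of the reaction energy?

Here the level is B3LYP-D3(BJ)/def2-SVP in the gas phase, energies are told in electronic energy and a barrier is measured from the separated molecules, save where something else is named.

We take the levels in the order their names suggest, one basis set after another, one functional after another. The first level keeps the functional of the geometry's level and changes the basis set. Here, going from B3LYP-D3(BJ)/def2-SVP to B3LYP-D3(BJ)/def2-TZVP//B3LYP-D3(BJ)/def2-SVP, in electronic energy in the gas phase, raises the barrier, counted from the separated molecules, by 7.3 kcal/mol. The next level keeps the basis set of the geometry's level and changes the functional. In this case, going from B3LYP-D3(BJ)/def2-SVP to PBE0-D3(BJ)/def2-SVP//B3LYP-D3(BJ)/def2-SVP, in electronic energy in the gas phase, moves the barrier, counted from the separated molecules, by 0.7 kcal/mol: the two values count as about the same. The level after that changes both parts of the name. There, going from B3LYP-D3(BJ)/def2-SVP to PBE0-D3(BJ)/def2-TZVP//B3LYP-D3(BJ)/def2-SVP, in electronic energy in the gas phase, raises the barrier, counted from the separated molecules, by 5.7 kcal/mol. The final level brings in a third functional. With it, going from B3LYP-D3(BJ)/def2-SVP to ωB97X-D/def2-TZVP//B3LYP-D3(BJ)/def2-SVP, in electronic energy in the gas phase, raises the barrier, counted from the separated molecules, by 9.1 kcal/mol.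

With those shifts in hand, the barriers themselves can stand in the same order. Level after level on the same structures (the saddle point and the minima on both sides, from B3LYP-D3(BJ)/def2-SVP), the barrier in electronic energy above the separated molecules in the gas phase reads 8.7 kcal/mol at B3LYP-D3(BJ)/def2-SVP, 16.0 kcal/mol at B3LYP-D3(BJ)/def2-TZVP, 8.0 kcal/mol at PBE0-D3(BJ)/def2-SVP, 14.4 kcal/mol at PBE0-D3(BJ)/def2-TZVP and 17.8 kcal/mol at ωB97X-D/def2-TZVP.

Now the reaction energies, in the same order. The step as drawn has a reaction energy that comes to -31.3 kcal/mol between the separate, relaxed molecules of the two sides, in electronic energy at B3LYP-D3(BJ)/def2-SVP in the gas phase. With the first of the other levels comes a reaction energy that comes to -22.2 kcal/mol between the separate, relaxed molecules of the two sides, in electronic energy at B3LYP-D3(BJ)/def2-TZVP//B3LYP-D3(BJ)/def2-SVP in the gas phase. Next stands a reaction energy that comes to -37.9 kcal/mol between the separate, relaxed molecules of the two sides, in electronic energy at PBE0-D3(BJ)/def2-SVP//B3LYP-D3(BJ)/def2-SVP in the gas phase. Then comes a reaction energy that comes to -31.1 kcal/mol between the separate, relaxed molecules of the two sides, in electronic energy at PBE0-D3(BJ)/def2-TZVP//B3LYP-D3(BJ)/def2-SVP in the gas phase. The final level gives a reaction energy that comes to -30.0 kcal/mol between the separate, relaxed molecules of the two sides, in electronic energy at ωB97X-D/def2-TZVP//B3LYP-D3(BJ)/def2-SVP in the gas phase. Endo and exo go by the alkene's methyl group here, and not by its trifluoromethyl group.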